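How do I read this step from its structures, and how high is its barrier?

Take the reaction as drawn, starting with what sits on the reacting atoms: `Fc1ccccc1[C:3]1=[CH:5][C@@H:6]2[CH:9]=[CH:8][C@H:4]1[CH2:10][CH2:1]2>>Fc1ccccc1-[c:3]1[cH:5][cH:6][cH:9][cH:8][cH:4]1.[CH2:10]=[CH2:1]`. The step drawn here, read from left to right, is a retro-Diels-Alder loss of an alkene from a bicyclooctadiene to an arene.

The reactant is a bicyclic skeleton of eight carbons with one aryl substituent. Its two bridgehead carbons are C4 and C6, each bearing one hydrogen, and three two-carbon bridges join them. One bridge is C3 and C5, with C3 bonded to C4, C5 bonded to C6, and a double bond between them. The second is C8 and C9, with C8 bonded to C4, C9 bonded to C6, and again a double bond between them. The third is the saturated bridge of two methylene groups: C10 on C4 and C1 on C6.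

The one substituent stands on C3, directly next to bridgehead C4: a phenyl ring with a fluorine ortho to the carbon bonded to C3. C3 therefore bears no hydrogen, while C5, C8 and C9 bear one each. C3, C5, C6, C9, C8 and C4 make up a six-membered ring. No bond of the fluorophenyl ring changes.

Two bonds break in this step, C6-C1 and C4-C10, and both tie the methylene bridge to the bridgeheads. No bond forms between atoms that were unbonded in the reactant. C10-C1 rises to a double bond. In the six-membered ring, C6-C5, C6-C9, C3-C4 and C4-C8 gain double-bond character, and C5-C3 and C8-C9 each drop in order.

What is new is a benzene ring, with the fluorophenyl group on C3 and one hydrogen on each of the other five ring carbons, beside ethene, whose two methylene ends now share a double bond.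

Counted from the reactant at its lowest located minimum; in this class one molecule passes through the saddle point; all at B3LYP-D3(BJ)/def2-SVP, geometries and harmonic frequencies too, as an ideal gas at 298.15 K and 1 atm. Added here are the changes in zero-point energy and thermal enthalpy and the entropy term, which is minus the temperature times the change in entropy. This reaction's barrier: 30.1 kcal/mol in electronic energy, 26.8 kcal/mol in free energy; the correction is -3.3 kcal/mol. By itself the entropy term is -0.9 kcal/mol: on one molecule's way to the saddle point, translation and nearly all rotation stay as they were. Four in five of 113 counted reactions of the class show a correction from -3.4 kcal/mol to -2.7 kcal/mol, median -3.0 kcal/mol; here it lies inside that range. Among these reactions a correction of -3.0 kcal/mol brought the electronic barrier to the one in free energy, within a margin of 0.4 kcal/mol, in at least four cases in five. Here: 27.1 kcal/mol with the median correction, 26.8 kcal/mol by the calculation: 0.3 kcal/mol apart, inside the margin.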